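`COC(=O)[C:9]#[N+:6][N-:3]C.C[C@@H](C(F)(F)F)[CH:7]=[O:2]`

Five atoms make up the ring in which the bonds change: C9, N6, N3, C7 and O2. What exactly is asked of them? The reaction as drawn is `COC(=O)[C:9]#[N+:6][N-:3]C.C[C@@H](C(F)(F)F)[CH:7]=[O:2]>>COC(=O)[C:9]1=[N:6][N:3](C)[C@@H:7]([C@@H](C)C(F)(F)F)[O:2]1`. As drawn, from left to right, this step is a 1,3-dipolar cycloaddition of a nitrile imine to a carbonyl group. Partner A is `C[N-:3][N+:6]#[C:9]C(=O)OC`, which bears N3, N6 and C9, and partner B is `C[C@H]([CH:7]=[O:2])C(F)(F)F`, which bears O2 and C7.

Start with what the drawing alone settles. Two bonds form, C9-O2 and N3-C7, and these close the ring. C9-N6 is drawn triple on the left and double on the right, while O2-C7 is drawn double on the left and single on the right. C9 carries the ester group, and N3 carries a methyl group. C7 bears a hydrogen and a carbon that holds a methyl group and the trifluoromethyl group. The drawing leaves the rest open. How long are the new bonds at the saddle point, and how far has each come? Which partner gives electrons? What does the shape change cost?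

Take the distances. The optimised saddle point has C9-O2 at 2.11 Å and N3-C7 at 2.16 Å at the transition state. For scale, the finished ring has C9-O2 measuring 1.37 Å at the product end of the path and N3-C7 measuring 1.47 Å.

Distances alone leave the progress of each bond unstated, and bond orders are needed for that. Charges are IAO charges and bond orders are Wiberg bond orders in the IAO basis, at B3LYP-D3(BJ)/def2-SVP. C9-O2 has made 23% of its change in bond order at the transition state, and N3-C7 has made 30% of its change in bond order. On average the two forming bonds stand at 26% of their change in bond order. Where does that place the saddle point on the path? This is an early transition state. What of the bonds already present? The same structure has a bond order of 2.03 for C9-N6 at the transition state, a bond order of 1.62 for O2-C7 and a bond order of 1.45 for N3-N6. In how many stages does all this happen? Along the path the bonds change in one stage.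

Which way does charge move? Partner A has given up 0.13 e of charge at the transition state, and partner B has taken up 0.13 e of charge at the transition state.

Energies enter here, and the setting, unless another is named: electronic energy, ωB97M-V/def2-TZVP//B3LYP-D3(BJ)/def2-SVP, the gas phase, with a barrier measured from the complex of the two partners. What does it cost to bend each partner into shape? The electronic distortion energy of partner A at B3LYP-D3(BJ)/def2-SVP in the gas phase, 15.0 kcal/mol, is larger than that of partner B, 6.0 kcal/mol. What comes back once the two distorted partners meet? The calculation gives an electronic interaction energy of -19.2 kcal/mol between the two distorted partners at the transition state at B3LYP-D3(BJ)/def2-SVP in the gas phase.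

How high is the step, then? The computed path has an 11.5 kcal/mol barrier at ωB97M-V/def2-TZVP//B3LYP-D3(BJ)/def2-SVP in the gas phase, in electronic energy, above the complex of the two partners. Where does it end? In the calculation the finished ring comes with a -51.0 kcal/mol reaction energy at ωB97M-V/def2-TZVP//B3LYP-D3(BJ)/def2-SVP in the gas phase, in electronic energy, between the minima at the two ends of the path.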